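`FC(F)(F)[C:8]#[N+:3][O-:1].CN(C)C(=O)[C:4]#[N:2]`

The ring of atoms in which the bonds change runs through O1, N3 and C8 of one molecule and through N2 and C4 of the other, in the reaction `FC(F)(F)[C:8]#[N+:3][O-:1].CN(C)C(=O)[C:4]#[N:2]>>CN(C)C(=O)[c:4]1[o:1][n:3][c:8](C(F)(F)F)[n:2]1`. The step drawn here, read from left to right, is a 1,3-dipolar cycloaddition of a nitrile oxide to a nitrile. The nitrile oxide is `[O-:1][N+:3]#[C:8]C(F)(F)F`. In it C8 is joined to N3 by a triple bond, and N3 is joined to O1 by a single bond; N3 carries the formal positive charge and O1 the formal negative charge. The nitrile is `CN(C)C(=O)[C:4]#[N:2]`, with a triple bond between C4 and N2. Each molecule bears one group at its reacting carbon. On C8 sits a trifluoromethyl group, whose carbon holds three fluorine atoms. On C4 sits a dimethylamide group, attached through its carbonyl carbon; the amide nitrogen carries two methyl groups. N3, O1 and N2 bear no substituent, and none of the labelled atoms carries a hydrogen.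

Two bonds form between the molecules. C8-N2 joins the carbon end of the nitrile oxide to the nitrogen of the nitrile, and O1-C4 joins the oxygen end of the nitrile oxide to the nitrile carbon. Within the molecules, C8-N3 drops to a double bond, and N2-C4 drops to a double bond. N3-O1 is drawn as a single bond on both sides of the arrow. The product carries no formal charges. Read round the product, the ring runs from C4 to O1, N3, C8 and N2, and back to C4: a five-membered ring holding one oxygen, two nitrogens and two carbons. C4 keeps the dimethylamide group and C8 keeps the trifluoromethyl group. These two ring carbons have N2 between them on one side of the ring, and O1 and N3 on the other. At the saddle point, the reacting atoms O1, N3, C8, N2 and C4 form a ring of five atoms.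

A bond's progress is the share made of its change in Wiberg bond order from end to end of the path; the energies, electronic, in the gas phase, at B3LYP-D3(BJ)/def2-SVP, count from the complex of the two partners. This step's barrier is 15.5 kcal/mol and its reaction energy -48.3 kcal/mol. The saddle point has C8-N2 at 1.94 Å (bond order 0.36) and O1-C4 at 2.44 Å (bond order 0.16). The 59 steps of its class, computed alike, have a median of 21% for how far the two forming bonds have come at the saddle point, and eight of ten lie between 19% and 23%; here it is 21% on the mean: this step lies inside that span. Halved at the median of their reaction energies, -52.5 kcal/mol, these steps show a median of 20% at the saddle points of the more downhill half and of 22% in the other half: in this class the bonds have come less far at the saddle points of the more downhill steps; this step is of the less downhill half. Over 154 classes computed alike the classes' saddle points lie at a median of 26% in the most downhill third of the classes, by their median reaction energies (-108.0 kcal/mol to -35.0 kcal/mol), of 39% in the middle third and of 51% in the third at the uphill end (-10.0 kcal/mol to +38.3 kcal/mol); this step's class, at -52.5 kcal/mol, stands in the first third; for related steps textbooks know this direction, the more downhill the earlier the saddle point, as the Hammond postulate. A next step of this step's class has 2 points to allow for around the class's median: eight of ten or more of its steps keep within that; less far the more downhill that next step is.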